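`C[C:5]1=[C:8](c2cccc([N+](=O)[O-])c2)[CH2:2][O:9][S@@:3](=O)[CH2:7]1>>C[C:5]([C:8](c1cccc([N+](=O)[O-])c1)=[CH2:2])=[CH2:7].O=[S:3]=[O:9]`

`C[C:5]1=[C:8](c2ccccc2F)[CH2:2][O:9][S@:3](=O)[CH2:7]1>>C[C:5]([C:8](c1ccccc1F)=[CH2:2])=[CH2:7].O=[S:3]=[O:9]`

The pair shown is made of two reactions of a single class: from left to right as drawn, a retro-hetero-Diels-Alder loss of sulfur dioxide from a sultine to a diene each time.

Common to the 3-nitrophenyl member and the 2-fluorophenyl member: the left-hand side is one molecule, a six-membered ring running C5, C8, C2, O9, S3, C7 and back to C5, with a double bond between C5 and C8, a methyl on C5 and a second oxygen on S3. The right-hand side is two molecules in each: sulfur dioxide, holding S3 and O9, and an open-chain diene with the carbon chain C7, C5, C8, C2. Two bonds break, C7-S3 and C2-O9, and that splits the ring into those two molecules. No new pair of atoms ends up bonded. Between neighbours already bonded, the bond type changes: C7-C5 rises to a double bond, C8-C2 rises to a double bond, O9-S3 rises to a double bond, and C5-C8 drops to a single bond.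

The changed group is the aryl ring on C8: 3-nitrophenyl in one member, 2-fluorophenyl in the other. On both sides it is bonded directly to C8, itself an atom with changing bonds, C5-C8 and C8-C2. C2, the carbon of the broken C2-O9 bond, is bonded to C8; C7, the carbon of the broken C7-S3 bond, is reached from C8 through C5. The substituent on the aryl ring is further off: the nitro group stands meta to the ring carbon bonded to C8, the fluorine ortho to it.

Reaction energies are ranked with their signs, the more negative being the lower, and not ranked at 1.0 kcal/mol or less apart; for both members the reaction energy is taken between the separate, relaxed molecules of the two sides, right-hand side less left-hand side; only the kind of energy changes; level and medium stay B3LYP-D3(BJ)/def2-SVP and the gas phase; the same structures, optimised at B3LYP-D3(BJ)/def2-SVP, are used for both kinds of energy, and the harmonic frequencies come from that level; free energy is meant at 298.15 K, with each molecule as an ideal gas at 1 atm; both reactions split one molecule into two; the entropy gained with the new free motion enters only the free energy, with a minus sign.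

In electronic energy the 3-nitrophenyl member shows a reaction energy of 16.5 kcal/mol, the 2-fluorophenyl member one of 17.8 kcal/mol; the two differ by 1.3 kcal/mol, with the 3-nitrophenyl member the lower.

For the reaction energy in free energy the calculation returns 0.8 kcal/mol for the 3-nitrophenyl member and 1.6 kcal/mol for the 2-fluorophenyl member; the two differ by 0.8 kcal/mol: too close to call.

Run the 2-fluorophenyl member's reaction forwards and the 3-nitrophenyl member's backwards, on paper: the energy of that exchange is the 2-fluorophenyl member's reaction energy less the 3-nitrophenyl member's.

The 3-nitrophenyl member's reaction energy shifts by -15.7 kcal/mol between electronic energy and free energy; the 2-fluorophenyl member's shifts by -16.2 kcal/mol: the difference goes from +1.3 kcal/mol to +0.8 kcal/mol, a change of 0.5 kcal/mol.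

From 221 reactions of this class 240 pairs were formed and counted: the median sizes are 16.3 kcal/mol for the shift of a reaction energy and 0.4 kcal/mol for the change of a difference; in eight pairs out of ten the change stays at 0.7 kcal/mol or less; ranking is possible in electronic energy for 132 pairs: in free energy the ranking comes out the same in 121, opposite in none, too close to call in 11; this pair was itself counted.

Looking ahead to the next pair of this class, the difference in electronic energy is kept as the estimate in free energy, with 0.7 kcal/mol either way covering eight cases out of ten; of the 132 ranked pairs the ranking survives in 121; one reaction energy alone shifts by 16.3 kcal/mol in the median, at least double the 0.4 kcal/mol of a difference; the accuracy of the harmonic treatment is not what these counts test.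

This pair's own difference changes by 0.5 kcal/mol between the two settings, within the rule's 0.7 kcal/mol; the ranking that can be given in electronic energy, with the 3-nitrophenyl member lower, is too close to call in free energy.

How often such an estimate holds was counted on some computed cases of the class; for further cases it may hold less often.

The def2-SVP basis is too small for the bonds of oxidised sulfur. B3LYP-D3(BJ)/def2-SVP puts the electronic reaction energies too high: on the same geometries ωB97M-V/def2-TZVP gives +10.0 kcal/mol for the 3-nitrophenyl member and +11.0 kcal/mol for the 2-fluorophenyl member. In free energy that makes -5.7 kcal/mol for the 3-nitrophenyl member and -5.2 kcal/mol for the 2-fluorophenyl member, which is downhill, not uphill.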